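Student: How high is the barrier when `C=C(C(C)C)C(N)O` gives up dihydrogen with no helper, and what does the saddle point look like?

Tutor: Let me take you first through what a forecaster thought who saw only the structures. The forecaster pictured the two hydrogens meeting across the carbon-oxygen bond in a four-membered arrangement with nothing external to assist. It reasoned that one hydrogen would leave the carbon as something like a hydride, and that the other would leave the oxygen as something like a proton. The forecaster argued that the breaking bonds would point at each other poorly, so it expected a costly step with much electron reorganisation at once. The forecaster thought that the amino group on the reacting carbon would stabilise the developing carbonyl, and that this should bring the barrier below that of a plain alcohol. The vinyl group next door was expected to add a further relief, and the isopropyl group was thought to be a spectator. For the geometry, the forecaster expected the new bond between the two hydrogens to be close to its final length at the saddle point. It expected the bond from oxygen to hydrogen to be stretched well beyond its usual length. The forecaster assumed bonds roughly half made and half broken, and it concluded that the transition state would be central.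

Now read the drawn structures yourself: `C=C(C(C)C)[CH:8](N)[OH:4]>>C=C(C(C)C)[C:8](N)=[O:4].[H][H]`. In the reactant C8 carries H8, the amino group and the hydroxyl oxygen O4, and O4 carries H4. Between reactant and products C8-H8 breaks, O4-H4 breaks and H4-H8 forms, while C8-O4 rises to a double bond. The four reacting atoms make a ring of four at the saddle point.

What does that ring look like in the calculation? The saddle point shows lengths of 1.32 Å for H4-H8 and 2.08 Å for C8-H8 and 1.07 Å for O4-H4 at the transition state. To say how much bonding stands behind these distances we need a convention: bond orders are Wiberg bond orders in the IAO basis and charges are IAO charges, at B3LYP-D3(BJ)/def2-SVP on the data set's geometries. The calculation gives an H4-H8 bond order of 0.25 at the transition state, a C8-H8 bond order of 0.19 and an O4-H4 bond order of 0.56. On the two breaking bonds: the bond order of C8-H8 at the transition state, 0.19, is smaller than that of O4-H4, 0.56. On how far each has come: C8-H8 has made 80% of its change in bond order at the transition state, and O4-H4 has made 35% of its change in bond order. For the new bond, H4-H8 has made 25% of its change in bond order. Over the whole set, on average the three forming and breaking bonds stand at 46% of their change in bond order. The charges speak to the hydride and proton picture: the calculation finds H8 with a charge of -0.44 e and H4 with a charge of 0.30 e.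

Now the energies, and a word on conventions before them: energies are given in electronic energy at B3LYP-D3/TZVP in the gas phase, unless something else is named, and a barrier is counted from the reactant as the data set optimised it on its own. The RGD1 data set reports no path followed from this saddle point at a DFT level; it assigned the saddle point to this reaction with a trained classifier; the energies, at B3LYP-D3/TZVP, are the set's own, and the bond orders and charges are ours, at B3LYP-D3(BJ)/def2-SVP on the set's geometries. For the forward direction the calculation gives a barrier in electronic energy at B3LYP-D3/TZVP in the gas phase (above the reactant as the data set optimised it on its own) that comes to 71.7 kcal/mol. For the two sides it gives a reaction energy in electronic energy at B3LYP-D3/TZVP in the gas phase (between the molecules of the two sides, each as the data set optimised it on its own) that comes to 1.5 kcal/mol. The way back has a reverse barrier of 70.3 kcal/mol in electronic energy at B3LYP-D3/TZVP in the gas phase (above the separate products, each as the data set optimised it on its own).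

That leaves the four items on which the forecaster committed itself. On the position of the saddle point: the blind forecast that the transition state would be central holds: the transition state is central. On the distance between the two hydrogens: the blind forecast of 1.00 Å for H4-H8 at the transition state is 0.32 Å shorter than the calculated value. On the bond from oxygen to its hydrogen: the forecast of 1.35 Å for O4-H4 is 0.28 Å longer than the calculated value. On the height of the barrier: the blind forecast of 78.0 kcal/mol for the barrier in electronic energy at B3LYP-D3/TZVP in the gas phase (above the reactant as the data set optimised it on its own) lies 6.3 kcal/mol over the calculated value.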